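Notes for later, so I can rebuild this from the drawing alone. Start at the reactant end, with the reaction as drawn: `C/[N+:9]([CH2-:5])=[CH:1]/[C:8](C)=O.C=CC[CH:3]=[CH2:7]>>C=CC[C@@H:3]1[CH2:5][N:9](C)[C@@H:1]([C:8](C)=O)[CH2:7]1`. As drawn, from left to right, this step is a 1,3-dipolar cycloaddition of an azomethine ylide to an alkene.

Left partner first. N9 carries a formal plus charge, a methyl group, a double bond to C1 and a single bond to C5. C5 is a methylene end with a formal minus charge. C1 has one hydrogen and the acetyl group, whose carbonyl carbon is C8. So C5, N9 and C1 are the three atoms to track on this side.

Right partner: an open chain of five carbons with two terminal double bonds and a single methylene between them. Only one of those double bonds is labelled, the one between C3 and C7. C7 is the terminal methylene and C3 is the inner carbon, which carries the allyl group. The other double bond belongs to that allyl group and is drawn unchanged in the product.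

Comparing the two sides, C7 ends up on C1 and C5 ends up on C3. Two bonds form: C1-C7 and C5-C3. C7-C3 drops to a single bond, and so does C1-N9. The product is drawn with a five-membered ring that contains one nitrogen atom. On that ring the methyl group stays on N9, the acetyl group on C1 and the allyl group on C3. Neither formal charge remains in the product as drawn.

Two conventions for everything below. The level is B3LYP-D3(BJ)/def2-SVP in the gas phase, the energies are given in electronic energy and a barrier is counted from the complex of the two partners, unless something else is named. By bond order is meant the Wiberg bond order in the IAO basis, by charge the IAO charge.

Where on the path does the transition state lie? The transition state is reached at 37% of the stretch of the path in which the bonds change.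

Now the atoms C1, C7, C5 and C3: the point at 37% of the stretch of the path in which the bonds change has an electronic energy at B3LYP-D3(BJ)/def2-SVP in the gas phase of 8.0 kcal/mol above the complex of the two partners, with 2.50 Å for C1-C7 (bond order 0.25), 2.23 Å for C5-C3 (0.36).

How high is the climb from the complex? The step has a barrier of 8.0 kcal/mol above the complex of the two partners, in electronic energy at B3LYP-D3(BJ)/def2-SVP in the gas phase. Beside that stands a barrier of 10.8 kcal/mol above the complex of the two partners, in electronic energy at ωB97M-V/def2-TZVP//B3LYP-D3(BJ)/def2-SVP in the gas phase.

In shape the transition state is endo, the reference group being the allyl group, and s-cis for the carbonyl group on C1.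

Is this transition state early or late? Early or late is judged here by the bond orders: on average the two forming bonds have come 29% of their way at the transition state (early under 40%, late over 60%), which makes it early; the place on the way, in per cent of the stretch, is a second measure. The path has a single stage.

Back to C1-C7 and C5-C3: the point at 75% of the stretch of the path in which the bonds change has an electronic energy at B3LYP-D3(BJ)/def2-SVP in the gas phase of 12.7 kcal/mol below the complex of the two partners, with 2.09 Å for C1-C7 (bond order 0.68), 1.70 Å for C5-C3 (0.88).

The path goes on beyond the point at 75% of that stretch: the energy there is still 32.1 kcal/mol above the minimum at the product end of the path. The step has a reaction energy of -44.8 kcal/mol between the minima at the two ends of the path, in electronic energy at B3LYP-D3(BJ)/def2-SVP in the gas phase.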